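Bonds to make and break in `Fc1ccccc1[C:7]#[N+:2][S-:3].C1CC1[C:8]#[CH:9]>>Fc1ccccc1-[c:7]1[n:2][s:3][cH:9][c:8]1C1CC1`: C7-C8 and S3-C9 are the two to make, and no bond is drawn as cut outright.

The step drawn here, read from left to right, is a 1,3-dipolar cycloaddition of a nitrile sulfide to an alkyne.

Left side, the nitrile sulfide: a chain of C7, N2 and S3, with a triple bond C7-N2. N2 carries the formal plus charge and S3 the formal minus charge, and S3 is bonded to N2 alone. C7 carries a phenyl ring, which has a fluorine on the ring carbon next to the one attached to C7. The partner is cyclopropylacetylene, with a triple bond C8-C9. C8 carries the cyclopropyl group and C9 carries one hydrogen.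

Right side: one molecule, an isothiazole, with no formal charges. The new ring has five atoms. Its order is C7, N2, S3, C9, C8, and back to C7. The new bond C7-C8 joins the former nitrile carbon to the alkyne carbon bearing the cyclopropyl group. The new bond S3-C9 joins sulfur to the alkyne carbon bearing the hydrogen. C7-N2 and C8-C9 are drawn triple on the left and as ring bonds on the right: the triple bonds are lost, and each atom pair stays bonded. The fluorophenyl group on C7 and the cyclopropyl group on C8 end up on adjacent ring carbons.

Reaction energies are differences between the separate, relaxed molecules of the two sides; only the level of the energy changes: the geometries are those of B3LYP-D3(BJ)/def2-SVP; electronic energies in the gas phase are used throughout. The reaction energy of this step is -78.4 kcal/mol at B3LYP-D3(BJ)/def2-SVP, -75.3 kcal/mol at B3LYP-D3(BJ)/def2-TZVP: a shift of +3.1 kcal/mol. Over 396 counted steps of this class, the median shift is +3.0 kcal/mol and eight of ten fall between +1.8 kcal/mol and +4.3 kcal/mol; this step, one of those counted, lies inside that span. Given a further step of the class, the class's rule gives its reaction energy at B3LYP-D3(BJ)/def2-TZVP as the one at B3LYP-D3(BJ)/def2-SVP plus 3.0 kcal/mol, with a margin of 1.3 kcal/mol, as far as that span reaches from the median; what the margin covers is the shift's spread among the counted steps, not the error of either level. For this step the rule yields -78.4 kcal/mol plus 3.0 kcal/mol, that is -75.4 kcal/mol, where B3LYP-D3(BJ)/def2-TZVP gives -75.3 kcal/mol; the difference, 0.1 kcal/mol, is inside the margin. B3LYP-D3(BJ)/def2-TZVP puts this step's reaction energy too high: on the same geometries ωB97M-V/def2-TZVP gives -86.2 kcal/mol.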